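`CCC[C:6]#[N+:5][N-:7]/[C:3](OC)=[N:9]/C`

A propyl chain on C6 and a methyl group on N9 stand at the two reacting ends of `CCC[C:6]#[N+:5][N-:7]/[C:3](OC)=[N:9]/C>>CCC[c:6]1[n:5][n:7][c:3](OC)[n:9]1C`. As drawn, from left to right, this step is a ring closure of an N-imidoyl nitrile imine to a 4H-1,2,4-triazole.

What is the molecule on the left? It is an open chain. C6 carries the propyl chain and a triple bond to N5, which bears a formal positive charge. N5 is bonded to N7, which bears a formal negative charge. N7 is bonded to C3, and C3 carries a methoxy group and a double bond to N9.

What is the molecule on the right? It is an uncharged five-membered ring of three nitrogens and two carbons, running C6, N5, N7, C3, N9 and back to C6.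

Which bonds are new, and which are gone? C6-N9 forms and closes the ring, and no bond breaks. In the ring written with localised double bonds, C6-N5 is a double bond where the left side has a triple one. N7-C3 rises to a double bond, and C3-N9 drops to a single bond.

What has changed at the two reacting atoms? C6 has two neighbours on the left and three on the right: the propyl chain, N5 and N9. N9 likewise has two neighbours on the left and three on the right: C3, the methyl group and C6.

The energies are electronic, in the gas phase; both levels are run on one set of geometries, from B3LYP-D3(BJ)/def2-SVP; reaction energies are differences between the reactant and the product, each at its lowest located minimum. This step's reaction energy reads -49.9 kcal/mol at B3LYP-D3(BJ)/def2-SVP and -57.0 kcal/mol at ωB97M-V/def2-TZVP: the reaction energy shifts by -7.1 kcal/mol. For this class (65 counted steps), the median shift is -7.5 kcal/mol, with eight of ten between -8.4 kcal/mol and -6.3 kcal/mol; this step is among those counted and lies inside that span. For a further step in this class, its reaction energy at B3LYP-D3(BJ)/def2-SVP less 7.5 kcal/mol stands for the one at ωB97M-V/def2-TZVP; 1.2 kcal/mol is the margin (how far that span reaches from its median); the margin tells how well the one level can stand in for the other in this class, not how accurate either is. This step by the rule: -49.9 kcal/mol less 7.5 kcal/mol comes to -57.4 kcal/mol; at ωB97M-V/def2-TZVP the calculation gives -57.0 kcal/mol, a gap of 0.4 kcal/mol, inside the margin; taken over unchanged, the value at B3LYP-D3(BJ)/def2-SVP would lie 7.1 kcal/mol from the one at ωB97M-V/def2-TZVP.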